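Student: If somebody looks only at the drawn structures of this rearrangement, how high a barrier and what kind of transition state does that person arrive at, and what does the calculation give?

Let us begin with what the forecaster could see, and what not. It had the reactant `N#CC[C@@H:5]([CH:6]=[CH2:2])[O:7][C:8]#[N:1]`. It also had the product `N#CC/[CH:5]=[CH:6]/[CH2:2][N:1]=[C:8]=[O:7]`. Besides these it was given the list of bonds that change and the method to be used. It saw no energy, no length and no bond order. From the drawings alone anyone can read the following. The cyanate group hangs by its oxygen O7 on the allylic carbon C5, and C5 also carries a vinyl group made of C6 and C2 as well as a cyanomethyl group. In the product the nitrogen N1 is attached to C2. N1-C2 forms and O7-C5 breaks. The reacting atoms N1, C8, O7, C5, C6 and C2 close a ring of six atoms at the transition state.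

Now the reasoning. The forecaster pictured a sigmatropic shift without an intermediate. It reasoned that turning a cyanate into an isocyanate should release a great deal of energy. From that the forecaster concluded that the transition state would be early, with the new bond to nitrogen expected to be still long and the carbon-oxygen bond expected to be only somewhat stretched. For the barrier, the forecaster argued that the cyanate nitrogen should be a good nucleophilic end and that the relief of forming the isocyanate should be felt already at the transition state. It thought that the cyanomethyl group should be a spectator that would push the barrier up slightly. The barrier was therefore expected to be low among shifts of this family.

We turn to the computed geometry, bond by bond. The new bond comes with N1-C2 measuring 2.44 Å at the transition state, against N1-C2 measuring 1.44 Å at the product end of the path. For this distance, the blind forecast of 2.25 Å for N1-C2 at the transition state came out 0.19 Å too short. The bond that is given up starts with O7-C5 measuring 1.47 Å at the reactant end of the path, and the optimised saddle point has O7-C5 measuring 2.01 Å at the transition state. The forecast of 1.95 Å for O7-C5 came out 0.06 Å too short, which counts as a hit.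

How far have the two bonds come in terms of bonding? A word on terms is needed here: by bond order is meant the Wiberg bond order in the IAO basis, by charge the IAO charge, at B3LYP-D3(BJ)/def2-SVP. In the calculation N1-C2 stands at 18% of its change in bond order at the transition state, and O7-C5 stands at 58% of its change in bond order. Put into one figure, on average the two forming and breaking bonds stand at 38% of their change in bond order. On the place of the saddle point along the path, the blind forecast that the transition state would be early holds: the transition state is early.

The energies are left. The convention is this: the level is ωB97M-V/def2-TZVP//B3LYP-D3(BJ)/def2-SVP in the gas phase and the energies are given in electronic energy, unless something else is named; a barrier is counted from the reactant at its lowest located minimum. The whole change from cyanate to isocyanate carries a reaction energy in electronic energy between the separate, relaxed molecules of the two sides at ωB97M-V/def2-TZVP//B3LYP-D3(BJ)/def2-SVP in the gas phase that comes to -28.1 kcal/mol. The climb to the six-atom ring is a barrier in electronic energy above the reactant at its lowest located minimum at ωB97M-V/def2-TZVP//B3LYP-D3(BJ)/def2-SVP in the gas phase that comes to 18.6 kcal/mol. Concerning that height, the blind forecast of 24.0 kcal/mol for the barrier in electronic energy above the reactant at its lowest located minimum at ωB97M-V/def2-TZVP//B3LYP-D3(BJ)/def2-SVP in the gas phase came out 5.4 kcal/mol too high.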